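`C[Si](C)(C)O[C:11](=[CH2:5])/[CH:2]=[CH:1]\[CH:6]=[CH:4]/[CH3:8]`

Notes on the hydrogen-shift pair, for rereading later. The starting structure, with labels, is `C=C(O[Si](C)(C)C)/[CH:2]=[CH:1]\[CH:6]=[CH:4]/[CH3:8]`. A trimethylsilyloxy group sits on C11, and C11 also carries the methylene end C5 and is bonded to C2. The chain runs on from C2 through C1, C6 and C4 to the methyl carbon C8. Double bonds join C11 to C5, C2 to C1 and C6 to C4. H8 sits on C8, and in both paths H8-C8 breaks. The paths part over where H8 lands. Between C8 and C2 lie C4, C6 and C1; between C8 and C5 lie those three plus C2 and C11.

In the one-five hydrogen shift to Z-alkene, H8-C2 forms. C8-C4 and C6-C1 rise to double bonds, while C4-C6 and C1-C2 drop to single bonds. The silyloxy group stays on C11 and the methylene end C5 stays as drawn. This path ends at `C=C/C=C\CC(=C)O[Si](C)(C)C`.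

In the one-seven hydrogen shift to EZ-alkenes, H8-C5 forms. C8-C4, C6-C1 and C2-C11 rise to double bonds, while C4-C6, C1-C2 and C11-C5 drop to single bonds. C5 ends as a methyl group on C11, and the silyloxy group now sits on a double bond to C2. This path ends at `[CH2:8]=[CH:4]/[CH:6]=[CH:1]\[CH:2]=[C:11](/[CH3:5])O[Si](C)(C)C`.

What would one guess from the drawings alone? The forecaster reasoned that the short shift to C2 would need a tight cyclic shape and a high barrier. It reasoned that the longer chain would wrap into a helical shape that brought C8 and C5 close. The silyloxy group was thought to make C5 a willing acceptor of the hydrogen. The forecaster argued that the one-seven product would keep its enol ether conjugated with the chain, and that the one-five product would isolate it. The forecaster expected that the one-seven shift would have the lower barrier, and it guessed a figure for the gap.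

The level is ωB97M-V/def2-TZVP//B3LYP-D3(BJ)/def2-SVP in the gas phase and the energies are given in electronic energy, unless something else is named; a barrier is counted from the reactant at its lowest located minimum. The blind forecast that the one-seven hydrogen shift to EZ-alkenes path would have the lower barrier holds: the barrier in electronic energy above the reactant at its lowest located minimum at ωB97M-V/def2-TZVP//B3LYP-D3(BJ)/def2-SVP in the gas phase on the one-five hydrogen shift to Z-alkene path, 40.7 kcal/mol, is higher than that on the one-seven hydrogen shift to EZ-alkenes path, 27.6 kcal/mol. Concerning the size of the separation, the blind forecast of 7.0 kcal/mol for the gap by which the one-seven hydrogen shift to EZ-alkenes path would lie below the other, both barriers taken in electronic energy above the reactant at its lowest located minimum at ωB97M-V/def2-TZVP//B3LYP-D3(BJ)/def2-SVP in the gas phase, came out 6.1 kcal/mol too small.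

Stated as a plain difference, the barrier in electronic energy above the reactant at its lowest located minimum at ωB97M-V/def2-TZVP//B3LYP-D3(BJ)/def2-SVP in the gas phase of the one-seven hydrogen shift to EZ-alkenes path lies 13.1 kcal/mol below that of the one-five hydrogen shift to Z-alkene path. The one-seven hydrogen shift to EZ-alkenes path is favoured over the one-five hydrogen shift to Z-alkene path, of the paths computed. For the two end points of each path, the reaction energy in electronic energy between the separate, relaxed molecules of the two sides at ωB97M-V/def2-TZVP//B3LYP-D3(BJ)/def2-SVP in the gas phase on the one-seven hydrogen shift to EZ-alkenes path, -1.8 kcal/mol, is lower than that on the one-five hydrogen shift to Z-alkene path, 1.6 kcal/mol.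

Now to the saddle points, one at a time. Bond orders are Wiberg bond orders in the IAO basis, at B3LYP-D3(BJ)/def2-SVP. The optimised structure on the first path has 1.46 Å for H8-C2 and 1.43 Å for H8-C8 at the transition state of the one-five hydrogen shift to Z-alkene path. At the transition state of the one-five hydrogen shift to Z-alkene path, H8-C8 and H8-C2 are about equally far along. Moving to the rival saddle point, the calculation has 1.39 Å for H8-C5 and 1.37 Å for H8-C8 at the transition state of the one-seven hydrogen shift to EZ-alkenes path. At the transition state of the one-seven hydrogen shift to EZ-alkenes path, H8-C8 and H8-C5 are about equally far along. Both at once: the transition state is central in both paths. In the overall shape of the bond changes, the two paths are about the same in the mean share of their change in bond order that the two forming and breaking bonds have made and the synchronicity, all at the transition state.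

One more pair of barriers belongs in these notes: the barrier in electronic energy above the reactant at its lowest located minimum at B3LYP-D3(BJ)/def2-SVP in the gas phase on the one-seven hydrogen shift to EZ-alkenes path, 21.7 kcal/mol, is lower than that on the one-five hydrogen shift to Z-alkene path, 39.5 kcal/mol.

Back to the bond that both paths break, set side by side: H8-C8 at the transition state of the one-seven hydrogen shift to EZ-alkenes path, 1.37 Å, is shorter than that bond at the transition state of the one-five hydrogen shift to Z-alkene path, 1.43 Å.

Does the H8-C8 distance at the transition state go along with the barrier here?

In this pair the lower barrier in electronic energy above the reactant at its lowest located minimum at ωB97M-V/def2-TZVP//B3LYP-D3(BJ)/def2-SVP in the gas phase goes with the shorter H8-C8 distance at the transition state.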